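Look at what hangs on the reacting carbons in `N#C/[CH:9]=[CH:8]/[CH:5]=[CH2:6].O=[N+]([O-])[C:4]#[C:7]C(F)(F)F>>N#C[C@@H:9]1[CH:8]=[CH:5][CH2:6][C:4]([N+](=O)[O-])=[C:7]1C(F)(F)F`. On the open chain, C9 carries the cyano group, while C6 is a methylene end with no group on it. C8 and C5 between them carry hydrogen alone. On the alkyne, C4 carries the nitro group and C7 carries the trifluoromethyl group, so each alkyne carbon has a group of its own. C6-C4 forms, and C9-C7 forms at the other end of the chain. The product carries a ring of six carbon atoms. In that ring, C5-C8 rises to a double bond, C6-C5 drops to a single bond and C8-C9 drops to a single bond. C4-C7 drops from a triple to a double bond.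

As drawn, from left to right, this step is a Diels-Alder reaction with an alkyne as the dienophile.

The saddle point and the minima on both sides were optimised at B3LYP-D3(BJ)/def2-SVP, and every other level here is a single point on those structures. At the saddle point, the reacting atoms form a ring of six atoms. What does a chemist pay to reach that saddle point, and how much energy has the step given up once the product stands? How far does the answer differ from level to level?

Unless something else is named, an energy here is an electronic energy at B3LYP-D3(BJ)/def2-SVP in the gas phase and a barrier is counted from the separated molecules. The geometry's own level puts the climb at a barrier of 7.7 kcal/mol at B3LYP-D3(BJ)/def2-SVP in the gas phase, in electronic energy, above the separated molecules. For the whole step it has a -76.5 kcal/mol reaction energy at B3LYP-D3(BJ)/def2-SVP in the gas phase, in electronic energy, between the separate, relaxed molecules of the two sides.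

Now the basis set. The first single point changes the basis set alone and brings a barrier of 6.9 kcal/mol at B3LYP-D3(BJ)/6-31G(d)//B3LYP-D3(BJ)/def2-SVP in the gas phase, in electronic energy, above the separated molecules. Across the whole step it has a -75.6 kcal/mol reaction energy at B3LYP-D3(BJ)/6-31G(d)//B3LYP-D3(BJ)/def2-SVP in the gas phase, in electronic energy, between the separate, relaxed molecules of the two sides. Set against B3LYP-D3(BJ)/def2-SVP, B3LYP-D3(BJ)/6-31G(d)//B3LYP-D3(BJ)/def2-SVP moves the barrier, counted from the separated molecules, by 0.8 kcal/mol: the two values count as about the same; both barriers are in electronic energy in the gas phase.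

The next single point changes the basis set once more. The climb now stands at a barrier of 11.1 kcal/mol at B3LYP-D3(BJ)/def2-TZVP//B3LYP-D3(BJ)/def2-SVP in the gas phase, in electronic energy, above the separated molecules. The step as a whole comes to a -67.2 kcal/mol reaction energy at B3LYP-D3(BJ)/def2-TZVP//B3LYP-D3(BJ)/def2-SVP in the gas phase, in electronic energy, between the separate, relaxed molecules of the two sides. Set against B3LYP-D3(BJ)/def2-SVP, B3LYP-D3(BJ)/def2-TZVP//B3LYP-D3(BJ)/def2-SVP raises the barrier, counted from the separated molecules, by 3.4 kcal/mol; both barriers are in electronic energy in the gas phase.

The third single point goes back to the basis set of the first, with the dispersion term left off. Here the saddle point sits at a barrier of 16.4 kcal/mol at B3LYP/6-31G(d)//B3LYP-D3(BJ)/def2-SVP in the gas phase, in electronic energy, above the separated molecules. The two ends of the step are separated by a -65.8 kcal/mol reaction energy at B3LYP/6-31G(d)//B3LYP-D3(BJ)/def2-SVP in the gas phase, in electronic energy, between the separate, relaxed molecules of the two sides. Set against B3LYP-D3(BJ)/def2-SVP, B3LYP/6-31G(d)//B3LYP-D3(BJ)/def2-SVP raises the barrier, counted from the separated molecules, by 8.7 kcal/mol; both barriers are in electronic energy in the gas phase.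

A different functional comes in next. On the same structures the climb is a barrier of 10.1 kcal/mol at M06-2X/6-31G(d)//B3LYP-D3(BJ)/def2-SVP in the gas phase, in electronic energy, above the separated molecules. The whole step comes to a -81.8 kcal/mol reaction energy at M06-2X/6-31G(d)//B3LYP-D3(BJ)/def2-SVP in the gas phase, in electronic energy, between the separate, relaxed molecules of the two sides. Set against B3LYP-D3(BJ)/def2-SVP, M06-2X/6-31G(d)//B3LYP-D3(BJ)/def2-SVP raises the barrier, counted from the separated molecules, by 2.4 kcal/mol; both barriers are in electronic energy in the gas phase.

The final single point keeps that functional on another basis set. The saddle point now stands at a barrier of 10.6 kcal/mol at M06-2X/6-311+G(d,p)//B3LYP-D3(BJ)/def2-SVP in the gas phase, in electronic energy, above the separated molecules. From one end of the step to the other there is a -78.5 kcal/mol reaction energy at M06-2X/6-311+G(d,p)//B3LYP-D3(BJ)/def2-SVP in the gas phase, in electronic energy, between the separate, relaxed molecules of the two sides. Set against B3LYP-D3(BJ)/def2-SVP, M06-2X/6-311+G(d,p)//B3LYP-D3(BJ)/def2-SVP raises the barrier, counted from the separated molecules, by 2.9 kcal/mol; both barriers are in electronic energy in the gas phase.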